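How high is the barrier for this step, and how much does that number depend on the level of theory?

Let us start with the bonds in `C1COC(/[CH:7]=[S+:4]/[O-:3])O1.CC(C)(C)[C:6]#[CH:8]>>CC(C)(C)[C:6]1=[CH:8][O:3][S:4][C@@H:7]1C1OCCO1`. C7-C6 and O3-C8 have to be made, and these are the two new bonds. C7-S4 drops to a single bond. C6-C8 begins as the triple bond of the alkyne and ends as the double bond of the ring. C7 carries the ring with two oxygens, C6 carries the tert-butyl group, and C8 keeps its hydrogen. Read round the product and you meet a five-membered ring of C6, C8, O3, S4 and C7. As drawn, from left to right, this step is a 1,3-dipolar cycloaddition of a sulfine (a thiocarbonyl oxide) to an alkyne. At the saddle point the reacting atoms form a ring of five atoms.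

The saddle point and the minima on both sides were optimised at B3LYP-D3(BJ)/def2-SVP, and that is the geometry's own level. Every other level you will meet is a single point on those geometries. Three questions are open, then. How high is the barrier at the geometry's own level? What do the other levels give for this saddle point? And by how much does each differ from the geometry's own level?

What follows is electronic energy at B3LYP-D3(BJ)/def2-SVP in the gas phase wherever nothing else is named, with each barrier counted from the separated molecules. For our step the calculation finds a barrier in electronic energy above the separated molecules at B3LYP-D3(BJ)/def2-SVP in the gas phase that comes to 13.5 kcal/mol. Keep the functional and change the basis set, and the result is a barrier in electronic energy above the separated molecules at B3LYP-D3(BJ)/6-31G(d)//B3LYP-D3(BJ)/def2-SVP in the gas phase that comes to 13.5 kcal/mol. Now take another functional with a basis set of its own: the step then has a barrier in electronic energy above the separated molecules at M06-2X/6-311+G(d,p)//B3LYP-D3(BJ)/def2-SVP in the gas phase that comes to 20.3 kcal/mol. That same functional with a further basis set brings a barrier in electronic energy above the separated molecules at M06-2X/def2-TZVP//B3LYP-D3(BJ)/def2-SVP in the gas phase that comes to 25.8 kcal/mol.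

Now the reaction energies, for the path from `[O-]/[S+]=C/C1OCCO1` and `C#CC(C)(C)C` to the ring `CC(C)(C)C1=COS[C@@H]1C1OCCO1`. The calculation places the step at a -66.3 kcal/mol reaction energy in electronic energy between the separate, relaxed molecules of the two sides at B3LYP-D3(BJ)/def2-SVP in the gas phase. Taking the levels in the same order, next comes a -64.2 kcal/mol reaction energy in electronic energy between the separate, relaxed molecules of the two sides at B3LYP-D3(BJ)/6-31G(d)//B3LYP-D3(BJ)/def2-SVP in the gas phase, and then a -63.0 kcal/mol reaction energy in electronic energy between the separate, relaxed molecules of the two sides at M06-2X/6-311+G(d,p)//B3LYP-D3(BJ)/def2-SVP in the gas phase. The last of the four levels gives a -52.7 kcal/mol reaction energy in electronic energy between the separate, relaxed molecules of the two sides at M06-2X/def2-TZVP//B3LYP-D3(BJ)/def2-SVP in the gas phase.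

Back to the barrier and to the third question, with the levels in that order once more. Set against B3LYP-D3(BJ)/def2-SVP, B3LYP-D3(BJ)/6-31G(d)//B3LYP-D3(BJ)/def2-SVP moves the barrier, counted from the separated molecules, by 0.0 kcal/mol, which counts as about the same, both in electronic energy in the gas phase. Then for the other functional with its first basis set, set against B3LYP-D3(BJ)/def2-SVP, M06-2X/6-311+G(d,p)//B3LYP-D3(BJ)/def2-SVP raises the barrier, counted from the separated molecules, by 6.9 kcal/mol, both in electronic energy in the gas phase. For the remaining level, set against B3LYP-D3(BJ)/def2-SVP, M06-2X/def2-TZVP//B3LYP-D3(BJ)/def2-SVP raises the barrier, counted from the separated molecules, by 12.3 kcal/mol, both in electronic energy in the gas phase.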